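`C[C:3](=O)[N:6](N)[CH:5]=O`

C3-H5 forms, while C5-H5 and N6-C3 break. That is the whole job in `C[C:3](=O)[N:6](N)[CH:5]=O>>C[CH:3]=O.N[N:6]=[C:5]=O`. In the starting material `C[C:3](=O)[N:6](N)[CH:5]=O`, N6 carries three things: an amino group, the acetyl carbon C3 and the formyl carbon C5, and H5 is the hydrogen on C5. The hydrogen has to leave the formyl carbon and land on the acetyl carbon, and the acetyl group has to let go of the nitrogen. What comes off is `CC=O`; what stays is `N[N:6]=[C:5]=O`, in which N6-C5 rises to a double bond.

Read off the drawing, H5, C5, N6 and C3 are joined in a chain, so moving H5 across to C3 closes a loop. At the saddle point the reacting atoms form a ring of four atoms. The saddle point and the minima on both sides of it were optimised at B3LYP-D3(BJ)/def2-SVP; each other level named below is a single point on those same structures.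

How high is the climb to that ring? How much does the number depend on the level that is quoted with it? And what does the step cost from one end of the path to the other?

One convention comes ahead of any energy: unless something else is named, an energy here is an electronic energy at B3LYP-D3(BJ)/def2-SVP in the gas phase, and a barrier is counted from the minimum at the reactant end of the path.

The shifts are the place to start. With the same basis set, set against B3LYP-D3(BJ)/def2-SVP, B3LYP/def2-SVP//B3LYP-D3(BJ)/def2-SVP moves the barrier, counted from the minimum at the reactant end of the path, by 0.5 kcal/mol, which counts as about the same, both in electronic energy in the gas phase. Turning to the remaining level, set against B3LYP-D3(BJ)/def2-SVP, M06-2X/def2-TZVP//B3LYP-D3(BJ)/def2-SVP raises the barrier, counted from the minimum at the reactant end of the path, by 7.2 kcal/mol, both in electronic energy in the gas phase.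

Now the barriers themselves, in that order of levels. For this hydrogen move, the barrier in electronic energy above the minimum at the reactant end of the path in the gas phase, always with the saddle point and the minima on both sides as optimised at B3LYP-D3(BJ)/def2-SVP, comes to 69.7 kcal/mol at B3LYP-D3(BJ)/def2-SVP, 69.1 kcal/mol at B3LYP/def2-SVP and 76.9 kcal/mol at M06-2X/def2-TZVP.

That leaves the cost from end to end. The geometry's own level has a reaction energy in electronic energy between the minima at the two ends of the path at B3LYP-D3(BJ)/def2-SVP in the gas phase that comes to 25.8 kcal/mol. The single points then give a reaction energy in electronic energy between the minima at the two ends of the path at B3LYP/def2-SVP//B3LYP-D3(BJ)/def2-SVP in the gas phase that comes to 23.7 kcal/mol. The last entry is a reaction energy in electronic energy between the minima at the two ends of the path at M06-2X/def2-TZVP//B3LYP-D3(BJ)/def2-SVP in the gas phase that comes to 27.5 kcal/mol.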